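`C[C@@H]1C[C@:2]2(C)[N:7]=[N:5][C@H:3]1[N:4]=[N:1]2>>C[C@@H]1C[C:2](C)=[N:7][N:5]=[CH:3]1.[N:4]#[N:1]`

`C[C@:2]12C[C@H](Sc3ccccc3)[C@H:3]([N:5]=[N:7]1)[N:4]=[N:1]2>>C[C:2]1=[N:7][N:5]=[CH:3][C@@H](Sc2ccccc2)C1.[N:4]#[N:1]`

The two reactions drawn here belong to one class: read from left to right, each is a retro-Diels-Alder loss of dinitrogen from the bridged adduct of an azine and an alkene or allene.

The methyl member and the phenylthio member share one bicyclic core: two bridgehead carbons, C2 and C3, joined by three bridges of two atoms each. One bridge runs through N7 and N5, which are joined by a double bond. Another runs through N1 and N4, also joined by a double bond. The third bridge consists of two carbons: a methylene carbon bonded to C2 and a methine carbon bonded to C3. Every ring closed by two of the bridges has six members. In both reactants, C2 bears a methyl group and C3 a hydrogen. In both reactions, C2-N1 breaks and N4-C3 breaks, and no bond forms between atoms that were unbonded. C2-N7 rises to a double bond, C3-N5 rises to a double bond, N5-N7 drops to a single bond, and N1-N4 rises to a triple bond. The one group that is changed stands on the methine carbon: a methyl group in the methyl member, and a phenylthio group, attached through sulfur, in the phenylthio member. This carbon is bonded directly to C3, an atom that loses a bond, and none of its own bonds breaks. The products of each member are dinitrogen and a single six-membered ring containing two adjacent nitrogens and two carbon-nitrogen double bonds, with the changed group still on its carbon.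

The energies in both media rest on the geometries optimised in the gas phase; two barriers that lie 1.0 kcal/mol or less apart count as too close to call; the barriers are given in electronic energy, all of them at B3LYP-D3(BJ)/def2-SVP; the zero of both barriers is the reactant at its lowest located minimum. The methyl member's barrier stands at 9.9 kcal/mol and the phenylthio member's at 8.4 kcal/mol in the gas phase; the gap is 1.5 kcal/mol, and the lower barrier is the phenylthio member's. In a conductor-like polarizable continuum model of toluene the barrier is 10.0 kcal/mol for the methyl member and 8.5 kcal/mol for the phenylthio member; the phenylthio member's is the lower by 1.5 kcal/mol. Between the gas phase and the conductor-like model of toluene the two barriers move by +0.1 kcal/mol (the methyl member) and +0.1 kcal/mol (the phenylthio member): taken as the phenylthio member's barrier less the methyl member's, the gap is -1.5 kcal/mol before the change and after, the same to the tenth. Taking the counted pairs of the class together, 416 pairs of 385 reactions, the median size of a barrier's move is 1.0 kcal/mol, that of a gap's move 0.1 kcal/mol; 0.2 kcal/mol or less is the move of eight gaps in ten; of the 71 pairs whose gap is called in the gas phase, the order in the conductor-like model of toluene is the same in 58, the reverse in none and too close to call in 13; this pair is one of those counted. If a further pair of this class is in question, the gap in the gas phase carries over to the conductor-like model of toluene as it is, within 0.2 kcal/mol in eight cases of ten; a single barrier is another matter: its median move, 1.0 kcal/mol, is at least twice the gap's, 0.1 kcal/mol; these numbers leave aside how near the continuum model comes to the truth. The gap of this pair moves by 0.0 kcal/mol, which lies within the 0.2 kcal/mol that covers eight cases of ten; the order of the two holds, with the phenylthio member the lower in the gas phase as in the conductor-like model of toluene.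

How often such an estimate holds was counted on some computed cases of the class; for further cases it may hold less often.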